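Notes to self on the acid-group shift in `[H]/[O+:1]=[C-:7]/[C:4](=C)[C:9](=O)O`, going to `C=[C:4]=[C:7]([OH:1])[C:9](=O)O`.

The forecaster reasoned that the reactant is at heart a singlet hydroxycarbene. C7 carries the hydroxyl oxygen O1 and is bonded to C4. C4 bears the methylene group and the carboxylic acid carbon C9. Reading the two drawings side by side, C9-C4 breaks and C9-C7 forms, so the acid group moves from one carbon to its neighbour, and the three reacting atoms C4, C7 and C9 make up a three-membered ring at the transition state. The hydroxyl hydrogen stays on O1.

How the barrier guess was built. The forecaster thought that a shift of this kind into the vacant orbital of a carbene should be easy in itself. It reasoned that two things would push the barrier up. O1 was expected to donate into the vacant orbital at C7, so that the migrating group would have to compete with that donation. The forecaster judged a carbonyl carbon to be a poorer migrating group than hydrogen or aryl. On the other side, the forecaster expected a clearly downhill reaction, which it thought would hold the barrier down.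

How the geometry guess was built. The forecaster pictured a bridged triangle in which C9 would sit between origin and terminus. It reasoned that the leaving bond should be stretched somewhat while the new bond should still be the longer of the two. For the position of the saddle point, the guess was central.

Now the calculation. On the course of the shift, the path runs in one stage, and the saddle point has a single imaginary frequency of 582i cm-1. For the geometry the calculation gives lengths of 1.81 Å for C9-C7 and 1.71 Å for C9-C4 at the transition state. The end points for reference are a C9-C4 distance of 1.50 Å at the reactant end of the path and a C9-C7 distance of 1.49 Å at the product end of the path.

For the electronic side a convention is needed: by bond order is meant the Wiberg bond order in the IAO basis, by charge the IAO charge, at B3LYP-D3(BJ)/def2-SVP. The calculation gives a C9-C7 bond order of 0.48 at the transition state and a C9-C4 bond order of 0.57. As a measure of position, the two forming and breaking bonds have made 45% of their change in bond order on average. The other two bonds of the list show a C7-O1 bond order of 1.23 and a C7-C4 bond order of 1.38.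

Then the energies, again with a convention up front: the level is ωB97M-V/def2-TZVP//B3LYP-D3(BJ)/def2-SVP in the gas phase and the energies are given in electronic energy, unless something else is named; a barrier is counted from the minimum at the reactant end of the path. The calculation gives a 33.8 kcal/mol barrier in electronic energy above the minimum at the reactant end of the path at ωB97M-V/def2-TZVP//B3LYP-D3(BJ)/def2-SVP in the gas phase. For the two ends of the path it gives a reaction energy of -30.0 kcal/mol in electronic energy between the minima at the two ends of the path at ωB97M-V/def2-TZVP//B3LYP-D3(BJ)/def2-SVP in the gas phase. As a check across functionals, on this one geometry the barrier in electronic energy above the minimum at the reactant end of the path in the gas phase comes to 31.4 kcal/mol at B3LYP-D3(BJ)/def2-SVP, 31.8 kcal/mol at M06-2X/def2-TZVP and 33.8 kcal/mol at ωB97M-V/def2-TZVP.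

Verdicts, item by item. On the barrier, the blind forecast of 21.0 kcal/mol for the barrier in electronic energy above the minimum at the reactant end of the path at ωB97M-V/def2-TZVP//B3LYP-D3(BJ)/def2-SVP in the gas phase came out 12.8 kcal/mol too low. On the new bond, the blind forecast of 1.98 Å for C9-C7 at the transition state came out 0.17 Å too long. On the leaving bond, the forecast of 1.82 Å for C9-C4 came out 0.11 Å too long, which counts as a hit. On where the saddle point lies, the blind forecast that the transition state would be central holds: the saddle point is central.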